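How high is the barrier of this rearrangement, and how far does that number differ from level to level on one set of geometries?

The ring of atoms in which the bonds change has six members at the saddle point of the reaction as drawn: `CC[C@H:7]([CH:5]=[CH2:2])[S:4][C:9]#[N:3]>>CC/[CH:7]=[CH:5]\[CH2:2][N:3]=[C:9]=[S:4]`. Read around, that ring runs N3, C9, S4, C7, C5, C2. On the left, S4 sits on C7 and carries the cyano group made of C9 and N3, while C7 also bears an ethyl group and the double bond C5-C2. On the right, N3 is bonded to C2 and S4 has lost C7. So N3-C2 forms and S4-C7 breaks. C5-C2 drops to a single bond and C7-C5 rises to a double bond. C9-S4 rises to a double bond, and N3-C9, triple on the left, is double on the right. As drawn, from left to right, this step is a [3,3]-sigmatropic rearrangement of an allylic cyanate or thiocyanate to an isocyanate or isothiocyanate.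

The saddle point and the minima on both sides were optimised at B3LYP-D3(BJ)/def2-SVP, and every other level is a single point on those geometries. What barrier does each level give? What reaction energy? By how much does each barrier differ from the one at the level of the geometries?

What follows is electronic energy at B3LYP-D3(BJ)/def2-SVP in the gas phase wherever nothing else is named, with each barrier counted from the reactant at its lowest located minimum. The calculation starts from a barrier of 18.0 kcal/mol in electronic energy above the reactant at its lowest located minimum at B3LYP-D3(BJ)/def2-SVP in the gas phase. The first single point gives a barrier of 18.2 kcal/mol in electronic energy above the reactant at its lowest located minimum at B3LYP/6-31G(d)//B3LYP-D3(BJ)/def2-SVP in the gas phase. Next comes a barrier of 25.1 kcal/mol in electronic energy above the reactant at its lowest located minimum at M06-2X/6-311+G(d,p)//B3LYP-D3(BJ)/def2-SVP in the gas phase. The same name with another basis set gives a barrier of 25.7 kcal/mol in electronic energy above the reactant at its lowest located minimum at M06-2X/def2-TZVP//B3LYP-D3(BJ)/def2-SVP in the gas phase. The remaining pair opens with a barrier of 25.2 kcal/mol in electronic energy above the reactant at its lowest located minimum at ωB97X-D/def2-SVP//B3LYP-D3(BJ)/def2-SVP in the gas phase. It closes with a barrier of 26.7 kcal/mol in electronic energy above the reactant at its lowest located minimum at ωB97M-V/def2-TZVP//B3LYP-D3(BJ)/def2-SVP in the gas phase.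

Now the reaction energies, in the same order. The geometries' own optimisation comes with a reaction energy of -11.4 kcal/mol in electronic energy between the reactant and the product, each at its lowest located minimum at B3LYP-D3(BJ)/def2-SVP in the gas phase. The first single point gives a reaction energy of -10.9 kcal/mol in electronic energy between the reactant and the product, each at its lowest located minimum at B3LYP/6-31G(d)//B3LYP-D3(BJ)/def2-SVP in the gas phase. The next two entries are a reaction energy of -4.8 kcal/mol in electronic energy between the reactant and the product, each at its lowest located minimum at M06-2X/6-311+G(d,p)//B3LYP-D3(BJ)/def2-SVP in the gas phase, and a reaction energy of -4.8 kcal/mol in electronic energy between the reactant and the product, each at its lowest located minimum at M06-2X/def2-TZVP//B3LYP-D3(BJ)/def2-SVP in the gas phase. The remaining pair opens with a reaction energy of -11.7 kcal/mol in electronic energy between the reactant and the product, each at its lowest located minimum at ωB97X-D/def2-SVP//B3LYP-D3(BJ)/def2-SVP in the gas phase. It closes with a reaction energy of -3.1 kcal/mol in electronic energy between the reactant and the product, each at its lowest located minimum at ωB97M-V/def2-TZVP//B3LYP-D3(BJ)/def2-SVP in the gas phase.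

How far does each barrier stand from the one at the level of the geometries? For the first single point, going from B3LYP-D3(BJ)/def2-SVP to B3LYP/6-31G(d)//B3LYP-D3(BJ)/def2-SVP, in electronic energy in the gas phase, moves the barrier, counted from the reactant at its lowest located minimum, by 0.2 kcal/mol, which counts as about the same. Turning to the next name, going from B3LYP-D3(BJ)/def2-SVP to M06-2X/6-311+G(d,p)//B3LYP-D3(BJ)/def2-SVP, in electronic energy in the gas phase, raises the barrier, counted from the reactant at its lowest located minimum, by 7.1 kcal/mol. With its other basis set, going from B3LYP-D3(BJ)/def2-SVP to M06-2X/def2-TZVP//B3LYP-D3(BJ)/def2-SVP, in electronic energy in the gas phase, raises the barrier, counted from the reactant at its lowest located minimum, by 7.7 kcal/mol. In the remaining pair, going from B3LYP-D3(BJ)/def2-SVP to ωB97X-D/def2-SVP//B3LYP-D3(BJ)/def2-SVP, in electronic energy in the gas phase, raises the barrier, counted from the reactant at its lowest located minimum, by 7.2 kcal/mol. Finally, going from B3LYP-D3(BJ)/def2-SVP to ωB97M-V/def2-TZVP//B3LYP-D3(BJ)/def2-SVP, in electronic energy in the gas phase, raises the barrier, counted from the reactant at its lowest located minimum, by 8.7 kcal/mol.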